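Student: For the step `C/C(N)=[C:7](O)/[C:5](=[CH:2]\C)[NH2:4]>>C/C(N)=[C:7](\O)[CH:2](C)[C-:5]=[NH2+:4]`, how far does the barrier differ from one level of theory to another?

Tutor: Begin with the bonds. C7-C2 has to be made and C7-C5 has to be broken. Read the drawing from C7: this carbon bears the hydroxyl group and keeps its double bond to the carbon that holds the amino group and a methyl group. It starts on C5 and ends on C2. Two further bonds change in the same step: C5-N4 rises to a double bond and C5-C2 drops to a single bond. The reactant as drawn has no formal charges, while the product has a formal negative charge on C5 and a formal positive charge on N4. At the saddle point, three of the four labelled atoms form a ring, and a bond that changes lies outside it.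

The saddle point and the minima on both sides were optimised at B3LYP-D3(BJ)/def2-SVP in the gas phase. Every other level here is a single point on those structures. Three questions are open. What does going to each other level do to the barrier? How high is the barrier at each level? And what is the energy of the product end of the path?

Before any number, the convention: energies are given in electronic energy at B3LYP-D3(BJ)/def2-SVP in the gas phase, unless something else is named, and a barrier is counted from the minimum at the reactant end of the path. Take the single point with the same basis set: set against B3LYP-D3(BJ)/def2-SVP, B3LYP/def2-SVP//B3LYP-D3(BJ)/def2-SVP moves the barrier, counted from the minimum at the reactant end of the path, by 0.6 kcal/mol, which counts as about the same, both in electronic energy in the gas phase. Now take the single point with another functional and another basis set: set against B3LYP-D3(BJ)/def2-SVP, M06-2X/def2-TZVP//B3LYP-D3(BJ)/def2-SVP raises the barrier, counted from the minimum at the reactant end of the path, by 2.1 kcal/mol, both in electronic energy in the gas phase.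

As for the height of the climb itself, keeping the structures of the saddle point and of the minima on both sides as B3LYP-D3(BJ)/def2-SVP gave them, the barrier in electronic energy above the minimum at the reactant end of the path in the gas phase is 61.2 kcal/mol at B3LYP-D3(BJ)/def2-SVP, 60.6 kcal/mol at B3LYP/def2-SVP and 63.3 kcal/mol at M06-2X/def2-TZVP.

Now the product end of the path. The step carries a reaction energy in electronic energy between the minima at the two ends of the path at B3LYP-D3(BJ)/def2-SVP in the gas phase that comes to 38.5 kcal/mol. Beside it stands a reaction energy in electronic energy between the minima at the two ends of the path at B3LYP/def2-SVP//B3LYP-D3(BJ)/def2-SVP in the gas phase that comes to 38.1 kcal/mol. The third entry is a reaction energy in electronic energy between the minima at the two ends of the path at M06-2X/def2-TZVP//B3LYP-D3(BJ)/def2-SVP in the gas phase that comes to 38.7 kcal/mol.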